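The bonds to be made and broken stand on the labelled atoms of `C[C:5](C[CH:6]=[C:3](C)C)=[C:4]=N>>[H]/N=[C:4]1\[C:5]2(C)C[CH:6]2[C:3]1(C)C`. In this step two carbon-carbon bonds form and two carbon-carbon double bonds become single bonds; the steps of its class, steps that start from one molecule, taken from a public data set and computed anew, all share this pattern of bonds between the same elements. For the class it counts which bonds change and which of them share an atom, nothing else in the molecule; no member has more than 9 non-hydrogen atoms. The reactant is an open chain with two carbon-carbon double bonds. One of them belongs to a ketenimine unit: C5 carries a methyl group and a methylene carbon and is doubly bonded to C4, the central carbon of the unit, which is in turn doubly bonded to a nitrogen bearing one hydrogen. The other double bond joins C6 and C3. C6 carries one hydrogen and is linked to C5 through the methylene carbon, while C3 carries two methyl groups. In the step, C5-C6 forms across the methylene carbon, and C3-C4 forms between the dimethyl-substituted carbon and the central carbon. C5-C4 drops to a single bond, and C3-C6 drops to a single bond. At the saddle point the reacting atoms C3, C4, C5 and C6 form a ring of four atoms. The product holds two new rings that share C5-C6: a three-membered ring of C5, C6 and the methylene carbon, and a ring through C3, C4, C5 and C6. C5 is now a ring carbon bearing its methyl group, C3 a ring carbon bearing both methyl groups, and C4 a ring carbon bearing the nitrogen as an imine. Both barriers count from the minimum at the reactant end of the path, at B3LYP-D3(BJ)/def2-SVP in the gas phase, with geometries and harmonic frequencies of that level; in this class one molecule passes through the saddle point. No vibration is ever at rest; what all of them keep at absolute zero is the zero-point energy, and its change enters the barrier. This step's barrier: 37.0 kcal/mol in electronic energy, 36.4 kcal/mol with zero-point energy; the correction is -0.6 kcal/mol. The class is counted over 45 steps: their median correction is -1.7 kcal/mol, and four in five of them fall between -2.5 kcal/mol and -0.2 kcal/mol; the step told here lies inside that range. To estimate a further step of this class, take 1.7 kcal/mol off its electronic barrier and expect to be within 1.5 kcal/mol, as for at least four in five counted steps. What the median correction gives here, 35.3 kcal/mol, misses the computed 36.4 kcal/mol by 1.1 kcal/mol: inside the margin.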